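`O=[C:8]([N:9]=[N+:6]=[N-:4])[c:1]1cccc(-c2ccoc2)c1`

C8 is a carbonyl carbon: it bears a doubly bonded oxygen, the azide nitrogen N9 and the ring carbon C1. The azide chain runs N9, N6, N4, with a formal positive charge on N6 and a formal negative charge on N4. C1 belongs to a six-membered benzene ring. Both ring carbons next to C1 bear hydrogen, and the meta position carries a five-membered furan ring, joined through a carbon beta to the furan oxygen. The reaction as drawn is `O=[C:8]([N:9]=[N+:6]=[N-:4])[c:1]1cccc(-c2ccoc2)c1>>[N:4]#[N:6].O=[C:8]=[N:9][c:1]1cccc(-c2ccoc2)c1`. As drawn, from left to right, this step is a Curtius rearrangement. One molecule, an acyl azide, enters the step, and two molecules leave it: dinitrogen and an aryl isocyanate. Five bonds change between the labelled atoms: two break, one forms, and two gain bond order. The bond C1-C8 breaks, which detaches the benzene ring from the carbonyl carbon. The new bond C1-N9 forms, which attaches that ring to the neighbouring nitrogen. The bond N9-N6 breaks in the same step, and N6 and N4 depart as one unit. The carbonyl oxygen remains on C8, and the furan ring and the remaining benzene ring bonds remain as drawn. In the new isocyanate group, C8-N9 rises to a double bond, C8 bears two double bonds, one to oxygen and one to N9, and N9 bears C1. N6 and N4 are now joined by the triple bond of dinitrogen, and both have lost their formal charges.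
Electronic energies in the gas phase, barriers from the reactant at its lowest located minimum; both levels on geometries from B3LYP-D3(BJ)/def2-SVP. The barrier of this step: 36.1 kcal/mol at M06-2X/def2-TZVP; 31.9 kcal/mol at ωB97M-V/def2-TZVP; the move, -4.2 kcal/mol. In its class, 203 steps computed alike, the same change comes to -3.8 kcal/mol in the median and to between -4.3 kcal/mol and -3.4 kcal/mol in eight of ten: this step lies inside that span. What to allow for on a next step of this class computed alike: 0.5 kcal/mol around the barrier at M06-2X/def2-TZVP with the class's median added, as in eight of ten or more of these steps. Tried on this step: 32.3 kcal/mol expected, 31.9 kcal/mol found at ωB97M-V/def2-TZVP: off by 0.4 kcal/mol, inside the allowance.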